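The reactant `CC(C)(C)[C@@H:8]1[O:5][O:1][O:6][C@H:4]1C` bears a tert-butyl group on C8 and a methyl group on C4, and each of these two ring carbons also carries one hydrogen. As drawn, the reaction is `CC(C)(C)[C@@H:8]1[O:5][O:1][O:6][C@H:4]1C>>C/[CH:4]=[O+:6]/[O-:1].CC(C)(C)[CH:8]=[O:5]`. As drawn, from left to right, this step is a cycloreversion of a primary ozonide to a carbonyl oxide and a carbonyl compound. The five-membered ring of the reactant consists of two directly bonded carbons and three oxygens linked in a chain between them, in the sequence C8, O5, O1, O6, C4. Two separate molecules stand on the product side. The carbonyl oxide `C/[CH:4]=[O+:6]/[O-:1]` contains C4, O6 and O1, with the methyl group on C4; O6 bears a formal positive charge and O1 a formal negative charge, and O1 is bonded to O6 alone. The aldehyde `CC(C)(C)[CH:8]=[O:5]` contains C8 and O5, with the tert-butyl group and a hydrogen on C8. Two ring bonds break: C4-C8, between the two carbons, and O1-O5, between two of the oxygens. No bond joins a pair of atoms that was unbonded in the reactant. C4-O6 rises to a double bond, and O5-C8 rises to a double bond. Electronic energies in the gas phase are used throughout; a reaction energy is the difference between the separate, relaxed molecules of the two sides; the geometries come from B3LYP-D3(BJ)/def2-SVP and stay the same at both levels. The reaction energy of this step is 1.0 kcal/mol at B3LYP-D3(BJ)/def2-SVP, 4.9 kcal/mol at ωB97M-V/def2-TZVP; that is a shift of +3.9 kcal/mol. Among the 31 steps counted for this class, the shift has its median at +3.5 kcal/mol; +2.5 kcal/mol to +4.1 kcal/mol holds eight of ten; this step is among those counted and lies inside that span. With a further step of this class in hand, the estimate of the reaction energy at ωB97M-V/def2-TZVP is the value at B3LYP-D3(BJ)/def2-SVP plus 3.5 kcal/mol, usually to within 1.0 kcal/mol (how far that span reaches from its median); the margin is on the shift between the two levels alone, not on how accurate either level is. This step by the rule: 1.0 kcal/mol plus 3.5 kcal/mol comes to 4.5 kcal/mol; the value computed at ωB97M-V/def2-TZVP is 4.9 kcal/mol, 0.4 kcal/mol away, inside the margin.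

How often such an estimate holds was counted on some computed cases of the class; for further cases it may hold less often.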